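Question: when the four-membered ring of `O=[C:3]1[CH:5]=[C:6](c2ccoc2)[C@@H:7]1F` or its mirror image `O=C1C=C(c2ccoc2)[C@H]1F` opens, which of the two possible alkene geometries has the lower barrier, and by how much?

Start with the structures as drawn. The starting molecule has a four-membered carbocycle. C3 carries the carbonyl oxygen. C5 carries one hydrogen and is double-bonded to C6. C6 carries the furyl group. C7 carries a fluorine and a hydrogen and is joined back to C3. The two reactants are mirror images, differing in the configuration at C7, and either enantiomer can take either ring-opening path.

Both paths change the same bonds, labelled here on the E-alkene path: `O=[C:3]1[CH:5]=[C:6](c2ccoc2)[C@@H:7]1F>>O=[C:3]=[CH:5]/[C:6](c1ccoc1)=[CH:7]\F`. C3-C7 breaks. C3-C5 rises to a double bond, C6-C7 rises to a double bond, and C5-C6 drops to a single bond. The open chain has a ketene at C3 and C5 and a new alkene at C6 and C7, and the fluorine stays on C7.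

The fork lies in the geometry of that alkene: the E-alkene path ends in `O=[C:3]=[CH:5]/[C:6](=[CH:7]\F)c1ccoc1` and the Z-alkene path in `O=[C:3]=[CH:5]/[C:6](=[CH:7]/F)c1ccoc1`. In the Z-alkene the fluorine stands on the same side of C6-C7 as the furyl group, and in the E-alkene on the same side as C5.

From these structures the forecaster reasoned that the fluorine would turn outward on the Z-alkene path. It reasoned that the fluorine would turn inward on the E-alkene path, toward the ketene chain. The forecaster thought that the lone pairs of an inward fluorine would push into the occupied orbital of the forming diene system. That repulsion should raise the transition state strongly. An outward fluorine would avoid it, and its carbon-fluorine antibonding orbital should interact favourably with the breaking bond. The forecaster judged that the furyl group and the ketene would not discriminate between the paths. The forecaster expected that the Z-alkene path would have the lower barrier by a clear margin.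

Barriers are counted from the reactant at its lowest located minimum; unless something else is named they are given in electronic energy, in the gas phase, at ωB97M-V/def2-TZVP//B3LYP-D3(BJ)/def2-SVP. On the ordering of the two paths: the blind forecast that the Z-alkene path would have the lower barrier holds: the barrier in electronic energy above the reactant at its lowest located minimum at ωB97M-V/def2-TZVP//B3LYP-D3(BJ)/def2-SVP in the gas phase on the Z-alkene path, 26.2 kcal/mol, is lower than that on the E-alkene path, 38.0 kcal/mol. The blind forecast of 8.0 kcal/mol for the gap by which the Z-alkene path would lie below the other, both barriers taken in electronic energy above the reactant at its lowest located minimum at ωB97M-V/def2-TZVP//B3LYP-D3(BJ)/def2-SVP in the gas phase, came out 3.8 kcal/mol too small.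

Set side by side, the Z-alkene path is favoured over the E-alkene path, of the paths computed, and the barrier in electronic energy above the reactant at its lowest located minimum at ωB97M-V/def2-TZVP//B3LYP-D3(BJ)/def2-SVP in the gas phase of the Z-alkene path lies 11.8 kcal/mol below that of the E-alkene path.

The next question is where the saddle points lie on the way from ring to open chain. Along both routes, the transition state is central in both paths.

The atoms of the breaking bond come next. By bond order is meant the Wiberg bond order in the IAO basis, by charge the IAO charge, at B3LYP-D3(BJ)/def2-SVP. At the two ends of C3-C7, the two paths are about the same in the charge on C3 and the charge on C7, all at the transition state.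

For the two ring openings as whole reactions, the reaction energy in electronic energy between the separate, relaxed molecules of the two sides at ωB97M-V/def2-TZVP//B3LYP-D3(BJ)/def2-SVP in the gas phase on the Z-alkene path, 2.8 kcal/mol, is higher than that on the E-alkene path, 0.9 kcal/mol.

Read at the geometry's own level, the barrier in electronic energy above the reactant at its lowest located minimum at B3LYP-D3(BJ)/def2-SVP in the gas phase on the E-alkene path, 34.7 kcal/mol, is higher than that on the Z-alkene path, 22.3 kcal/mol.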